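`C/[C:3](=[N:7]\c1cc(F)cc(F)c1)[O:5][c:8]1ccccc1`

Reading the drawing: a methyl group sits on C3, a phenyl ring is tied to O5 through its ring carbon C8, and a difluorophenyl ring sits on N7, with its two fluorines meta to the ring carbon bonded to N7. The left side is the aryl imidate `C/[C:3](=[N:7]\c1cc(F)cc(F)c1)[O:5][c:8]1ccccc1`: N7 is an imine-type nitrogen with a double bond to C3, and O5 is an ether-type oxygen bonded to both C3 and C8. The right side is the tertiary amide `C[C:3]([N:7](c1cc(F)cc(F)c1)[c:8]1ccccc1)=[O:5]`, where O5 is the carbonyl oxygen and N7 carries both aryl rings. The step drawn here, read from left to right, is a Chapman rearrangement.

The new bond is C8-N7. C8-O5 breaks. C8 exchanges O5 for N7 as its one partner outside the ring, and that ring bears no substituent on either side. O5-C3 rises to a double bond. C3-N7 drops to a single bond. Counting neighbours, N7 goes from two to three, all joined by single bonds, and O5 goes from two to one. Neither side carries a formal charge, and both sides hold the same atoms, which makes the two structures isomers.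

For both reaction energies the reactant side's energy is taken off the product side's: a difference between the reactant and the product, each at its lowest located minimum; geometries, harmonic frequencies and energies are all computed at B3LYP-D3(BJ)/def2-SVP in the gas phase; in this class one molecule becomes another; free energies are for ideal gases at 298.15 K, each species at 1 atm. In electronic energy the reaction energy is -16.0 kcal/mol, in free energy -14.3 kcal/mol: this step's correction comes to +1.7 kcal/mol. The number of molecules stays the same, so translation and nearly all rotation carry over: the entropy term alone comes to +1.2 kcal/mol; the rest of the correction, +0.5 kcal/mol, is zero-point energy and thermal enthalpy. Across all classes, over 14,077 computed steps in which one molecule becomes another (none larger than 26 non-hydrogen atoms), the correction has a median of 0.0 kcal/mol, and four in five lie between -1.7 kcal/mol and +2.8 kcal/mol; a step of an unknown class can go by its electronic reaction energy alone, give or take 2.8 kcal/mol. In this one class 151 steps are counted: median correction +1.0 kcal/mol, four fifths of them between +0.4 kcal/mol and +1.9 kcal/mol; the step told here stands inside that range. For a further step of the class: add 1.0 kcal/mol to its electronic reaction energy to obtain the one in free energy; margin 0.9 kcal/mol, as far as that range reaches from the median; the margins told here describe the correction's spread, not the reaction energy's accuracy. Here the rule by the count of molecules leaves -16.0 kcal/mol as it stands, and the calculation gives -14.3 kcal/mol: a gap of 1.7 kcal/mol, inside that rule's margin of 2.8 kcal/mol. With the class known, -16.0 kcal/mol plus 1.0 kcal/mol comes to -15.0 kcal/mol, which leaves 0.7 kcal/mol to the computed -14.3 kcal/mol, inside the class's margin of 0.9 kcal/mol; the nearer estimate is the class's.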